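How far does the barrier of this step depend on the calculation behind it, and what do I allow for on a next step of its kind?

Let us begin with the drawing and with the groups that sit at the reacting atoms: `C=C/[CH:6]=[CH:4]\[CH:2]=[CH:9]/[CH2:3]Cc1ccccc1>>C=C[CH2:6]/[CH:4]=[CH:2]\[CH:9]=[CH:3]\Cc1ccccc1`. C3 is a methylene carbon: it carries H3, a second hydrogen and a benzyl group, whose own methylene carbon links C3 to the phenyl ring. At the other end of the reacting stretch, C6 carries a vinyl group and one hydrogen. Between these two ends lie C4, C2 and C9, each carrying one hydrogen. As drawn, from left to right, this step is a [1,5]-sigmatropic hydrogen shift.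

Now take the reactant as a whole. It is an open chain with three conjugated double bonds: the vinyl double bond, the double bond between C4 and C6, and the double bond between C9 and C2. Both of the latter two are drawn cis: the vinyl group and C2 stand on the same side of C4-C6, and C4 and C3 stand on the same side of C9-C2.

Six bonds change in this step. H3-C3 breaks and H3-C6 forms. C9-C2 and C4-C6 each drop to a single bond. The product has its new double bonds at C3-C9 and C2-C4, the first drawn trans and the second cis. C6 is now a methylene carbon between the vinyl group and C4, and C3 bears one hydrogen and the benzyl group. The vinyl double bond is drawn alike on both sides.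

On geometries from B3LYP-D3(BJ)/def2-SVP throughout: electronic energies in the gas phase, with barriers from the reactant at its lowest located minimum. This step's barrier reads 41.3 kcal/mol at B3LYP-D3(BJ)/def2-SVP and 43.1 kcal/mol at ωB97M-V/def2-TZVP, a move by +1.8 kcal/mol. Its class, 502 steps computed alike, has a median of +3.3 kcal/mol for that change, with eight of ten from +0.8 kcal/mol to +4.5 kcal/mol: this step lies inside that span. For a next step of this class computed alike: add the class's median to the barrier at B3LYP-D3(BJ)/def2-SVP and allow for 2.5 kcal/mol: so near the sum came to the barrier at ωB97M-V/def2-TZVP in eight of ten or more of these steps. This step's own sum, 44.6 kcal/mol, misses its barrier at ωB97M-V/def2-TZVP by 1.5 kcal/mol: within the allowance.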